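`CO/[CH:6]=[CH:3]/[CH:5]=[CH2:8].C/[CH:9]=[CH:4]/C#N`

The single change between these two reactions lies on C6 of the diene: a methoxy group in `[CH2:8]=[CH:5]/[CH:3]=[CH:6]/OC`, a methylthio group in `[CH2:8]=[CH:5]/[CH:3]=[CH:6]/SC`, with oxygen or sulfur as the atom bonded to C6. Everything else is shared, including the partner `C/[CH:9]=[CH:4]/C#N`, which carries a methyl group on C9 and a cyano group on C4. The labelled reaction of the methoxy member is `CO/[CH:6]=[CH:3]/[CH:5]=[CH2:8].C/[CH:9]=[CH:4]/C#N>>CO[C@@H:6]1[CH:3]=[CH:5][CH2:8][C@@H:9](C)[C@@H:4]1C#N`. Two bonds form, C8-C9 and C6-C4, and a six-membered ring closes. C5-C3 rises to a double bond. C8-C5 drops to a single bond, as do C3-C6 and C9-C4. The varied group sits directly on an atom that gains a bond, C6, at one end of the diene; C8, at the opposite end, bears only hydrogens.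

What does the exchange at that atom do to the barrier? Does it reach only the new bond at C6, or C8-C9 at the opposite end too? And where does the step end in each member?

Unless something else is named, an energy here is an electronic energy at ωB97M-V/def2-TZVP on geometries from B3LYP-D3(BJ)/def2-SVP in the gas phase, and a barrier is counted from the separated molecules. The members are compared by their endo transition states, and the exo ones are left out. In the calculation, going from the methoxy member to the methylthio member lowers the barrier in electronic energy above the separated molecules at ωB97M-V/def2-TZVP//B3LYP-D3(BJ)/def2-SVP in the gas phase by 1.6 kcal/mol, from 19.9 kcal/mol to 18.3 kcal/mol.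

Next come the transition states, one member at a time. The bond orders are of Wiberg's kind, in the IAO basis, at B3LYP-D3(BJ)/def2-SVP. The bond to ask about is C6-C4, formed at the atom that bears the group, and the measure beside it is C8-C9 at the opposite end. In the optimised structure with oxygen on C6, at the transition state of the methoxy member, C6-C4 is less advanced than C8-C9, and C8-C9 at the transition state of the methoxy member, 2.04 Å, is shorter than C6-C4, 2.47 Å. Turning to sulfur on C6, C8-C9 is further along than C6-C4 at the transition state of the methylthio member, and C8-C9 at the transition state of the methylthio member, 2.03 Å, is shorter than C6-C4, 2.49 Å. Set beside each other, the two members are about the same in the C8-C9 distance, the C6-C4 distance, the share of its change in bond order that C8-C9 has made and the share of its change in bond order that C6-C4 has made, all at the transition state. As for the place of the saddle point along the path, the transition state is early in both members.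

The step closes in the rings `CO[C@@H]1C=CC[C@@H](C)[C@@H]1C#N` and `CS[C@@H]1C=CC[C@@H](C)[C@@H]1C#N`. As computed, the reaction energy in electronic energy between the separate, relaxed molecules of the two sides at ωB97M-V/def2-TZVP//B3LYP-D3(BJ)/def2-SVP in the gas phase for the methylthio member, -44.3 kcal/mol, is lower than that for the methoxy member, -40.0 kcal/mol. The barrier can also be read at the level used for the geometries, where the barrier in electronic energy above the separated molecules at B3LYP-D3(BJ)/def2-SVP in the gas phase for the methylthio member, 11.1 kcal/mol, is lower than that for the methoxy member, 13.3 kcal/mol.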